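Notes for later. At the reactant end of the path, before any bond has started to change, there is a single molecule, `C[C:4](=[O:5])[C@@H:6](C1CCC1)[SiH:9](C)C`. The other end of the path is also a single molecule, `C/[C:4]([O:5][SiH:9](C)C)=[CH:6]/C1CCC1`. The step drawn here, read from left to right, is a 1,3-shift of a silyl group from carbon to oxygen.

Reactant first. It is a ketone: C4 carries a methyl group, the double bond to O5, and C6. O5 is bonded to C4 alone. C6 is a stereocentre as drawn, and its four neighbours are C4, Si9, one hydrogen and a cyclobutyl group. The cyclobutyl group is attached to C6 through one ring carbon. That ring has four carbons, all saturated. Si9 carries one hydrogen and two methyl groups, and its one link to the rest of the molecule is the bond to C6.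

Now the product, a silyl enol ether. C4 still carries its methyl group and O5, and it is now double bonded to C6. C6 no longer bears silicon. It keeps its hydrogen and the cyclobutyl group, and it is no longer a stereocentre. O5 now has two neighbours, C4 and Si9. Si9 keeps its hydrogen and both methyl groups, so the dimethylsilyl group arrives on oxygen whole.

Bond by bond, then. Si9-O5 forms. Si9-C6 breaks. C6-C4 rises to a double bond. C4-O5 drops to a single bond. That makes one bond formed, one bond broken and two bonds that change order, all four in the same step. The atoms involved are C4, O5, C6 and Si9. Si9 starts out bonded to C6 and ends up bonded to O5, and C4 stands between those two atoms in both structures, so the silicon travels from one end of the chain of C6, C4 and O5 to the other. The methyl group on C4, the hydrogen on C6, the cyclobutyl group, and the hydrogen and methyl groups on Si9 stay attached where they are in both structures.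

At B3LYP-D3(BJ)/def2-SVP in the gas phase: electronic energies, counted from the minimum at the reactant end of the path; a bond's progress is the share made of its change in Wiberg bond order between the path's two ends. The step has a barrier of 37.8 kcal/mol and a reaction energy of -8.3 kcal/mol. The saddle point has Si9-O5 at 1.96 Å (bond order 0.40) and Si9-C6 at 2.32 Å (bond order 0.35). There the two forming and breaking bonds have come 55% of their way on the mean; in its class, 143 steps computed alike, the median is 54% and eight of ten lie between 52% and 55%: this step lies at the upper edge of that span, within a point of its end. Up to a reaction energy of -8.2 kcal/mol, their median, these steps make up the more downhill half, with saddle points at a median of 53%; the other half at 54%: within a point of each other: in this class the two halves do not part; this step is of the more downhill half. From class to class: of the 159 classes computed alike, the third whose median reaction energies are the most downhill (-108.0 kcal/mol to -34.6 kcal/mol) has its classes' saddle points at a median of 26%, the middle third 39%, the third at the uphill end (-9.5 kcal/mol to +38.3 kcal/mol) 51%; this step's class, at -8.2 kcal/mol, is of the last third; for related steps textbooks know this direction, the more downhill the earlier the saddle point, as the Hammond postulate. A next step of this step's class has 2 points to allow for around the class's median: eight of ten or more of its steps keep within that.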